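Start with what the forecaster had on the desk. It could see the structures, the bonds that change, the level and the medium, and it could see nothing of what the calculation would return. Here is the drawing it worked from: `O=[C:9]=[C:2](F)F.Cl[C:3]#[CH:7]>>O=[C:9]1[C:2](F)(F)[CH:7]=[C:3]1Cl`. The step drawn here, read from left to right, is a [2+2] cycloaddition of a ketene with an alkyne to a cyclobutenone. Partner A is `O=[C:9]=[C:2](F)F`, which bears C2 and C9, and partner B is `[CH:7]#[C:3]Cl`, which bears C3 and C7.

What can you read off that drawing? In partner A, C9 carries the oxygen and is doubly bonded to C2, and C2 carries both fluorines. In partner B, C3 carries the chlorine and C7 carries the hydrogen, with a triple bond between them. C2-C7 and C9-C3 are the new bonds, C2-C9 drops to a single bond, and C3-C7 drops to a double bond. The product holds a four-membered ring.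

What would a forecaster make of that? The forecaster reasoned that C9 would be short of electrons and ready to accept density from the alkyne. It thought the two fluorines would make C2 reluctant to bond until late. The forecaster expected C9-C3 to be substantially formed at the transition state, and it expected C2-C7 to be still long. For the barrier, the forecaster thought a stiff triple bond would push the climb up. It reasoned that the electrophilic ketene would keep the barrier from being prohibitive. The forecaster concluded that one bond partly made and the other barely begun would make the transition state central.

Now to the calculation. Where do the two new bonds stand at the saddle point? The optimised structure has a C9-C3 distance of 1.97 Å at the transition state. The forecast of 1.85 Å for C9-C3 was 0.12 Å too short, which counts as a hit. The other forming bond comes with a C2-C7 distance of 2.76 Å. The forecast of 2.55 Å for C2-C7 was 0.21 Å too short. For scale, the ring in the product has a C9-C3 distance of 1.51 Å at the product end of the path and a C2-C7 distance of 1.51 Å.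

How far have the bonds come in electronic terms? You need a convention for that: charges are IAO charges and bond orders are Wiberg bond orders in the IAO basis, at B3LYP-D3(BJ)/def2-SVP. The forming pair shows C9-C3 with a bond order of 0.33 at the transition state, beside C2-C7 with a bond order of 0.10. The bonds already present in the partners stand with C2-C9 with a bond order of 1.44 and C3-C7 with a bond order of 2.41. Expressed as progress, C9-C3 has covered 34% of the way to its product bond order, and C2-C7 has covered 11% of the way to its product bond order. On average the two forming bonds stand at 22% of their change in bond order. The blind forecast that the transition state would be central does not hold: this is an early transition state. Along the path C2-C7 lags behind C9-C3. As for the course of the path, the path runs in two stages through a single transition state, with no minimum between them.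

Has charge moved between the partners by then? Yes: partner B has given up 0.16 e of charge at the transition state, and partner A has taken up 0.16 e of charge at the transition state. Follow one atom on each side. On partner A the path runs from 0.33 e on C9 at the reactant end of the path to 0.27 e on C9 at the transition state. On partner B it runs from -0.24 e on C7 at the reactant end of the path to -0.15 e on C7 at the transition state.

What do the frontier orbitals look like? Partner A has the HOMO of partner A at -6.6 eV at B3LYP-D3(BJ)/def2-SVP and the LUMO of partner A at -2.8 eV at B3LYP-D3(BJ)/def2-SVP. Partner B has the HOMO of partner B at -7.5 eV at B3LYP-D3(BJ)/def2-SVP and the LUMO of partner B at 0.9 eV at B3LYP-D3(BJ)/def2-SVP. The gap from the HOMO of partner A to the LUMO of partner B at B3LYP-D3(BJ)/def2-SVP, 7.5 eV, is larger than the gap from the HOMO of partner B to the LUMO of partner A at B3LYP-D3(BJ)/def2-SVP, 4.8 eV.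

That leaves the energies, and you should know how they are counted. For all of them, what follows is electronic energy at ωB97M-V/def2-TZVP on geometries from B3LYP-D3(BJ)/def2-SVP in the gas phase wherever nothing else is named, with each barrier counted from the complex of the two partners. Where does the path end? Over the whole step the calculation gives a reaction energy of -75.5 kcal/mol in electronic energy between the minima at the two ends of the path at ωB97M-V/def2-TZVP//B3LYP-D3(BJ)/def2-SVP in the gas phase.

What does it cost to reach the saddle point? Begin with the bending of each molecule. Partner A demands 14.1 kcal/mol of electronic energy to distort partner A into its transition-state shape at B3LYP-D3(BJ)/def2-SVP in the gas phase. Partner B demands 4.4 kcal/mol of electronic energy to distort partner B into its transition-state shape at B3LYP-D3(BJ)/def2-SVP in the gas phase. Contact between them contributes an electronic interaction energy of -10.6 kcal/mol between the two distorted partners at the transition state at B3LYP-D3(BJ)/def2-SVP in the gas phase. The 14.1 kcal/mol of electronic energy to distort partner A, the 4.4 kcal/mol of electronic energy to distort partner B and the electronic interaction energy of -10.6 kcal/mol between them add up to the barrier of 7.9 kcal/mol in electronic energy above the separated molecules at B3LYP-D3(BJ)/def2-SVP in the gas phase.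

So how high is the climb from the complex? It comes out as a barrier of 14.8 kcal/mol in electronic energy above the complex of the two partners at ωB97M-V/def2-TZVP//B3LYP-D3(BJ)/def2-SVP in the gas phase. The blind forecast of 21.0 kcal/mol for the barrier in electronic energy above the complex of the two partners at ωB97M-V/def2-TZVP//B3LYP-D3(BJ)/def2-SVP in the gas phase was 6.2 kcal/mol too high.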